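`C[C:7]1(C)[S:6][CH:3]=[CH:9][CH:1]=[C:8]1c1cccc(Cl)c1`

Before any energy, what do the structures themselves settle? The drawn ring has six atoms, with sulfur S6 in it. S6 sits between two carbons: C3, which carries one hydrogen, and C7, the saturated ring carbon, which carries two methyl groups. Next to C7 stands C8, which bears an aryl group with a chlorine in the meta position. The step as drawn is `C[C:7]1(C)[S:6][CH:3]=[CH:9][CH:1]=[C:8]1c1cccc(Cl)c1>>C[C:7](C)=[C:8](c1cccc(Cl)c1)/[CH:1]=[CH:9]\[CH:3]=[S:6]`. As drawn, from left to right, this step is a six-electron ring opening of a 2H-thiopyran, in which the bond from sulfur to the saturated ring carbon breaks, to an open-chain thiocarbonyl compound with a cis middle double bond.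

Which bonds have to change for that drawing to come true? S6-C7 breaks. C7-C8, C1-C9 and S6-C3 each rise to a double bond, while C8-C1 and C9-C3 drop to single bonds.

What could one say with no calculation at hand? The forecaster reasoned that the open chain should pay for a weak carbon-sulfur pi bond. It also expected the cyclic delocalization of the ring to be lost, but that premise is mistaken: the ring has none to lose, since the saturated C7 interrupts the conjugation. The alkyl groups on the new C7-C8 double bond should help the forward direction, but the forecaster judged that the open chain should lie uphill of the ring. For the saddle point, the forecaster thought that a weak carbon-sulfur sigma bond should ease the climb. The developing thiocarbonyl character should still work against it.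

How high is the climb, and on what terms is it quoted? The level is ωB97M-V/def2-TZVP//B3LYP-D3(BJ)/def2-SVP in the gas phase and the energies are given in electronic energy, unless something else is named; a barrier is counted from the reactant at its lowest located minimum. For this saddle point the calculation finds a 30.8 kcal/mol barrier in electronic energy above the reactant at its lowest located minimum at ωB97M-V/def2-TZVP//B3LYP-D3(BJ)/def2-SVP in the gas phase. The blind forecast of 27.0 kcal/mol for the barrier in electronic energy above the reactant at its lowest located minimum at ωB97M-V/def2-TZVP//B3LYP-D3(BJ)/def2-SVP in the gas phase came out 3.8 kcal/mol too low.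

Does that figure depend on where the count begins? A second starting point is possible, and from it the calculation reports a 30.7 kcal/mol barrier in electronic energy above the minimum at the reactant end of the path at ωB97M-V/def2-TZVP//B3LYP-D3(BJ)/def2-SVP in the gas phase.

And what happens on the same geometries at other levels? With the saddle point and the minima on both sides kept as optimised at B3LYP-D3(BJ)/def2-SVP, the barrier in electronic energy above the reactant at its lowest located minimum in the gas phase comes to 22.7 kcal/mol at B3LYP-D3(BJ)/def2-SVP, 29.4 kcal/mol at M06-2X/def2-TZVP, 27.8 kcal/mol at PBE0-D3(BJ)/def2-TZVP, 28.4 kcal/mol at ωB97X-D/6-311+G(d,p) and 30.8 kcal/mol at ωB97M-V/def2-TZVP. A sceptic also wants each shift against the geometry's own level. Going from B3LYP-D3(BJ)/def2-SVP to M06-2X/def2-TZVP//B3LYP-D3(BJ)/def2-SVP, in electronic energy in the gas phase, raises the barrier, counted from the reactant at its lowest located minimum, by 6.7 kcal/mol. Next, going from B3LYP-D3(BJ)/def2-SVP to PBE0-D3(BJ)/def2-TZVP//B3LYP-D3(BJ)/def2-SVP, in electronic energy in the gas phase, raises the barrier, counted from the reactant at its lowest located minimum, by 5.1 kcal/mol. A third comparison runs the same way: going from B3LYP-D3(BJ)/def2-SVP to ωB97X-D/6-311+G(d,p)//B3LYP-D3(BJ)/def2-SVP, in electronic energy in the gas phase, raises the barrier, counted from the reactant at its lowest located minimum, by 5.7 kcal/mol.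

Where does the step lead? The path ends with a reaction energy of 23.9 kcal/mol in electronic energy between the minima at the two ends of the path at ωB97M-V/def2-TZVP//B3LYP-D3(BJ)/def2-SVP in the gas phase. The same path also carries a reaction energy of 18.6 kcal/mol in electronic energy between the minima at the two ends of the path at B3LYP-D3(BJ)/def2-SVP in the gas phase. The step further shows a reaction energy of 19.2 kcal/mol in electronic energy between the separate, relaxed molecules of the two sides at ωB97M-V/def2-TZVP//B3LYP-D3(BJ)/def2-SVP in the gas phase. The blind forecast of 13.0 kcal/mol for the reaction energy in electronic energy between the separate, relaxed molecules of the two sides at ωB97M-V/def2-TZVP//B3LYP-D3(BJ)/def2-SVP in the gas phase came out 6.2 kcal/mol too low.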